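In the dimethylcarbamoyl member, drawn as `C=[C:8]1[O:7][C:9](=O)[C@@:1]1(C)C(=O)N(C)C>>C=[C:8]=[C:1](C)C(=O)N(C)C.O=[C:9]=[O:7]`, C1 carries a methyl group and the dimethylcarbamoyl group, C8 carries an exocyclic methylene, and C9 carries a carbonyl oxygen besides its bond to O7. The lactone ring of `C=[C:8]1[O:7][C:9](=O)[C@@:1]1(C)C(=O)N(C)C` has four atoms as drawn. Its atoms run C1, C8, O7, C9 and back to C1.

The drawn reaction takes this ring apart. C1-C9 breaks, and O7-C8 breaks. C1-C8 rises to a double bond, and C9-O7 rises to a double bond. What remains is the allene `C=[C:8]=[C:1](C)C(=O)N(C)C`, in which C8 stands between the methylene carbon and C1 with a double bond on each side, and carbon dioxide, `O=[C:9]=[O:7]`, which holds C9, O7 and the carbonyl oxygen. The same two bonds break in each of the four members, and the same ring opens.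

What differs is one group, and it sits directly on a reacting atom: beside the methyl group, C1 bears the group that varies. In `C=[C:8]1[O:7][C:9](=O)[C@@:1]1(C)C(=O)N(C)C` the atom bonded to C1 is the carbonyl carbon of the amide group, and C1 therefore stands between two carbonyl carbons, C9 and this one. In `C=[C:8]1[O:7][C:9](=O)[C@@:1]1(C)C(F)(F)F` the atom bonded to C1 is a carbon bearing three fluorines. In `C=[C:8]1[O:7][C:9](=O)[C@@:1]1(C)c1ccccn1` and `C=[C:8]1[O:7][C:9](=O)[C@@:1]1(C)c1ccncc1` it is a carbon of a pyridine ring. As drawn, these last two form a pair. They differ in the place of the ring nitrogen alone, which is bonded to the attachment carbon in the 2-pyridyl member and stands opposite that carbon in the 4-pyridyl member. The methylene on C8 and the ring atoms O7 and C9 are drawn alike throughout.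

Three questions are open. How high is the barrier for each group on C1? How do the two pyridyl members stand to each other? Which other quantity changes from member to member along with the barrier? What a review can offer here is a set of computed values for these four molecules, and no cause is assigned to any one group.

The convention comes first: energies are given in electronic energy at ωB97M-V/def2-TZVP//B3LYP-D3(BJ)/def2-SVP in the gas phase, unless something else is named, and a barrier is counted from the reactant at its lowest located minimum. Ring opening in the calculation comes with a 50.7 kcal/mol barrier in electronic energy above the reactant at its lowest located minimum at ωB97M-V/def2-TZVP//B3LYP-D3(BJ)/def2-SVP in the gas phase for the dimethylcarbamoyl member. Within the pyridyl pair, the place of the ring nitrogen is the contrast, and the barrier in electronic energy above the reactant at its lowest located minimum at ωB97M-V/def2-TZVP//B3LYP-D3(BJ)/def2-SVP in the gas phase for the 4-pyridyl member, 49.9 kcal/mol, is lower than that for the 2-pyridyl member, 51.4 kcal/mol. The remaining group can be set beside the 2-pyridyl ring: the barrier in electronic energy above the reactant at its lowest located minimum at ωB97M-V/def2-TZVP//B3LYP-D3(BJ)/def2-SVP in the gas phase for the trifluoromethyl member, 51.7 kcal/mol, and that for the 2-pyridyl member, 51.4 kcal/mol, are about the same. The four barriers span a range of 1.8 kcal/mol between the lowest and the highest value of the barrier in electronic energy above the reactant at its lowest located minimum at ωB97M-V/def2-TZVP//B3LYP-D3(BJ)/def2-SVP in the gas phase in the series.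

The reaction energy is the next quantity to ask about. Separation into the two products carries a reaction energy for the dimethylcarbamoyl member of -1.1 kcal/mol in electronic energy between the separate, relaxed molecules of the two sides at ωB97M-V/def2-TZVP//B3LYP-D3(BJ)/def2-SVP in the gas phase. Next to it stands a reaction energy for the trifluoromethyl member of -0.7 kcal/mol in electronic energy between the separate, relaxed molecules of the two sides at ωB97M-V/def2-TZVP//B3LYP-D3(BJ)/def2-SVP in the gas phase. The pyridyl pair has a reaction energy for the 2-pyridyl member of -0.6 kcal/mol in electronic energy between the separate, relaxed molecules of the two sides at ωB97M-V/def2-TZVP//B3LYP-D3(BJ)/def2-SVP in the gas phase, and beside that comes a reaction energy for the 4-pyridyl member of -1.8 kcal/mol in electronic energy between the separate, relaxed molecules of the two sides at ωB97M-V/def2-TZVP//B3LYP-D3(BJ)/def2-SVP in the gas phase.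

The saddle point itself remains to be examined, and for it by bond order is meant the Wiberg bond order in the IAO basis, at B3LYP-D3(BJ)/def2-SVP. In the calculation, the transition state is late in all four members. Which of the two breaking bonds has come further there? O7-C8 is further along than C1-C9 at the transition state of the dimethylcarbamoyl member. In numbers, C1-C9 has covered 42% of the way to its product bond order at the transition state of the dimethylcarbamoyl member, and O7-C8 has covered 78% of the way to its product bond order. On average the two breaking bonds stand at 60% of their change in bond order. Turning to the trifluoromethyl group, O7-C8 is further along than C1-C9 at the transition state of the trifluoromethyl member, and on average the two breaking bonds stand at 62% of their change in bond order at the transition state of the trifluoromethyl member. The same question put to the pyridyl pair brings two answers. For the ring with its nitrogen beside the attachment carbon, at the transition state of the 2-pyridyl member, O7-C8 is further along than C1-C9, and on average the two breaking bonds stand at 61% of their change in bond order at the transition state of the 2-pyridyl member. For the other ring, at the transition state of the 4-pyridyl member, C1-C9 is less advanced than O7-C8, and on average the two breaking bonds stand at 61% of their change in bond order at the transition state of the 4-pyridyl member.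

A distance can be set beside these percentages, that of the breaking bond next to the varied group: in rising order of the length of C1-C9 at the transition state: the dimethylcarbamoyl member, 1.80 Å; the 2-pyridyl member, 1.85 Å, and the 4-pyridyl member, 1.85 Å, and the trifluoromethyl member, 1.87 Å, about the same. How evenly do the two breaking bonds change from member to member? On that measure, in rising order of the synchronicity at the transition state: the dimethylcarbamoyl member, 0.70; the 2-pyridyl member, 0.77, and the trifluoromethyl member, 0.78, and the 4-pyridyl member, 0.79, about the same.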